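Which bonds have to be made and broken in `C=C([N:8]=[CH2:5])/[C:6](C)=[CH:7]\C>>C=C1[N+:8](=[CH2:5])[C@@H:7](C)[C-:6]1C`: C7-N8, C6-C7, any others? A carbon-nitrogen bond forms and a carbon-carbon double bond becomes a single bond: this pattern the step shares with the other members of its class, steps that start from one molecule, all from a public data set, all recomputed at one level. The sorting looks at the changing bonds and at which of them share an atom, at nothing beyond in the molecule; the members hold up to 10 non-hydrogen atoms.

What are you looking at on the left? An open chain of eight non-hydrogen atoms, with no ring and no formal charge. Take it from one end. C5 is a methylene carbon, double-bonded to N8. N8 is single-bonded to a carbon that carries a methylene group of its own through a double bond. That same carbon is single-bonded to C6, and C6 carries a methyl group and is double-bonded to C7. C7 carries one hydrogen and a second methyl group.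

Where does the new bond go? N8 and C7 are the two ends of a stretch of four atoms: N8, the carbon with the methylene group, C6 and C7. C7-N8 closes that stretch, and C6-C7 drops to a single bond.

What do you have on the right? A four-membered ring. N8 now bears a formal positive charge and is bonded to three carbons, with its double bond to C5 outside the ring. C7 is now a stereocentre, bearing N8, C6, its hydrogen and its methyl group. C6 bears a formal negative charge beside its methyl group, at the ring corner opposite N8.

In this class one molecule passes through the saddle point; level, geometries and harmonic frequencies: B3LYP-D3(BJ)/def2-SVP; an ideal gas, 298.15 K, 1 atm; barriers count from the minimum at the reactant end of the path. To the electronic barrier are added the changes in zero-point energy and thermal enthalpy and the entropy term, which is minus the temperature times the change in entropy. This step's barrier: 57.2 kcal/mol in electronic energy, 55.9 kcal/mol in free energy; the correction is -1.3 kcal/mol. 77 steps of the class are counted: their median correction is -1.3 kcal/mol, and four of five run from -2.6 kcal/mol to 0.0 kcal/mol; this step's correction lies inside that range. Taking 1.3 kcal/mol off the electronic barrier of each of these steps gave the one in free energy to within 1.3 kcal/mol in at least four cases in five: the margin to keep. For this step the median correction gives 55.9 kcal/mol, the computed barrier 55.9 kcal/mol: a gap of 0.0 kcal/mol, inside the margin.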